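`C[N:1]=[N+:3]=[N-:2].C[C:6]([N+](=O)[O-])=[CH2:9]>>C[N:1]1[N:3]=[N:2][C@:6](C)([N+](=O)[O-])[CH2:9]1`

`Fc1ccc([N:1]=[N+:3]=[N-:2])cc1.C[C:6]([N+](=O)[O-])=[CH2:9]>>C[C@@:6]1([N+](=O)[O-])[N:2]=[N:3][N:1](c2ccc(F)cc2)[CH2:9]1`

Read from left to right, both reactions drawn here are of one class: each is a 1,3-dipolar cycloaddition of an azide to an alkene.

One group separates the two drawings: N1 of the azide carries a methyl group in the methyl member and a 4-fluorophenyl ring in the 4-fluorophenyl member. That group sits directly on N1, one of the atoms that gains a new bond. In the 4-fluorophenyl member, one ring carbon is bonded to N1, and the fluorine stands on the ring carbon opposite it, outside the reacting atoms.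

Each azide is a chain of three nitrogens: N1 at the substituted end, N3 in the middle with a formal positive charge, and N2 at the free end with a formal negative charge. The alkene is the same in both members: C6 bears a methyl group and a nitro group, and C9 is its methylene end.

Two new bonds form in each reaction, N1-C9 and N2-C6. C9-C6 drops to a single bond, and N1-N3 drops to a single bond. Nothing leaves either molecule: every atom of both partners ends up in the product.

Each product is a five-membered ring of N1, N3, N2, C6 and C9, with a double bond drawn between N2 and N3. N1 keeps its methyl group or 4-fluorophenyl ring. C9 is a ring methylene between N1 and C6. C6 has four different neighbours, N2, C9, the methyl group and the nitro group, and is drawn as a stereocentre.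

The zero of both barriers is the separated molecules; the barriers are given in electronic energy, in the gas phase; no lower barrier is named where the two lie within 1.0 kcal/mol; the energies at both levels rest on the geometries optimised at B3LYP-D3(BJ)/def2-SVP. At B3LYP-D3(BJ)/def2-SVP the calculation gives 10.1 kcal/mol for the methyl member and 11.3 kcal/mol for the 4-fluorophenyl member, a gap of 1.2 kcal/mol with the methyl member as the lower. At ωB97M-V/def2-TZVP the barrier is 15.2 kcal/mol for the methyl member and 16.2 kcal/mol for the 4-fluorophenyl member: 1.0 kcal/mol apart, and so too close to call. With the change of level the methyl member's barrier moves by +5.1 kcal/mol and the 4-fluorophenyl member's by +4.9 kcal/mol; the 4-fluorophenyl member's barrier less the methyl member's makes a gap of +1.2 kcal/mol before the change and of +1.0 kcal/mol after, a move of 0.2 kcal/mol. With 490 pairs of 505 reactions of this class counted, a gap moves by 0.4 kcal/mol in the median where a barrier moves by 6.2 kcal/mol (sizes alone), and by 0.8 kcal/mol or less in eight pairs of ten; of the 278 pairs whose gap is called at B3LYP-D3(BJ)/def2-SVP, the order at ωB97M-V/def2-TZVP is the same in 240, the reverse in none and too close to call in 38; this pair is one of those counted. As for a further pair of this class, the gap at ωB97M-V/def2-TZVP is usually found within 0.8 kcal/mol of the gap at B3LYP-D3(BJ)/def2-SVP; against a gap's 0.4 kcal/mol, a barrier's own median move is 6.2 kcal/mol: twice as much or more; the 0.8 kcal/mol comes from the spread of the gaps' moves and says nothing of the error of either level. Worked on this pair: a move of 0.2 kcal/mol, within the allowance of 0.8 kcal/mol; the pair's order, called at B3LYP-D3(BJ)/def2-SVP, comes too close to call at ωB97M-V/def2-TZVP.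

How often such an estimate holds was counted on some computed cases of the class; for further cases it may hold less often.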